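What can be read off the drawings before any number is asked for? The first molecule, `COc1ccc(/[CH:9]=[N+:1](/C)[O-:5])cc1`, carries a hydrogen and a para-methoxyphenyl ring on C9, a methyl group on N1 and a formal negative charge on O5, with the matching positive charge on N1. The second molecule, `C1[CH:6]=[CH:7]1`, is a ring of three carbons whose double bond joins C6 and C7, and its only other member is a methylene group. The whole change is `COc1ccc(/[CH:9]=[N+:1](/C)[O-:5])cc1.C1[CH:6]=[CH:7]1>>COc1ccc([C@@H:9]2[N:1](C)[O:5][C@@H:7]3C[C@H:6]23)cc1`. C9-C6 forms and O5-C7 forms. C9-N1 drops to a single bond, and C6-C7 drops to a single bond. The product keeps the ring of three carbons and joins to it a new ring that holds N1 and O5.

Where is the fork? The bonds are the same on both paths, and the reacting atoms form a ring of five at each transition state. The paths go by the names exo and endo. The exo product is `COc1ccc([C@H:9]2[C@H:6]3C[C@H:7]3[O:5][N:1]2C)cc1` and the endo product is `COc1ccc([C@H:9]2[C@@H:6]3C[C@@H:7]3[O:5][N:1]2C)cc1`; they differ in the configuration at C6 and C7 relative to C9.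

What would one say from the structures alone? The forecaster reasoned that the methylene bridge is the only group on the small ring that could tell the two approaches apart. It reasoned that the three-atom unit offers nothing that would reward having the bridge nearby. In the endo arrangement the hydrogens of the bridge were expected to pass close to the methyl group on N1 and to the hydrogen on C9. In the exo arrangement the bridge was expected to meet nothing. The aryl group was thought to tell the two approaches apart only weakly, and its electronic effect should act on both alike. The forecaster expected that the exo path would have the lower barrier.

A barrier needs a convention before it can be quoted: what follows is electronic energy at ωB97M-V/def2-TZVP on geometries from B3LYP-D3(BJ)/def2-SVP in the gas phase wherever nothing else is named, with each barrier counted from the separated molecules. On the question of the two barriers, the blind forecast that the exo path would have the lower barrier does not hold: the barrier in electronic energy above the separated molecules at ωB97M-V/def2-TZVP//B3LYP-D3(BJ)/def2-SVP in the gas phase on the exo path, 9.5 kcal/mol, and that on the endo path, 10.1 kcal/mol, are about the same. How wide is the gap between them? In the calculation, the barrier in electronic energy above the separated molecules at ωB97M-V/def2-TZVP//B3LYP-D3(BJ)/def2-SVP in the gas phase of the endo path and that of the exo path lie 0.6 kcal/mol apart, which counts as about the same. The verdict on the fork is that the exo path and the endo path lie too close to name a winner.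

What, then, sets the two saddle points apart? The lengths of the forming bonds come next. The exo geometry has C9-C6 at 2.34 Å and O5-C7 at 2.13 Å at the exo transition state. The endo geometry has C9-C6 at 2.25 Å and O5-C7 at 2.12 Å at the endo transition state. Set side by side, C9-C6 at the exo transition state, 2.34 Å, is longer than that bond at the endo transition state, 2.25 Å. For the other quantities, the two paths are about the same in the O5-C7 distance, the charge on C9, the charge on O5, the charge on C6 and the charge on C7, all at the transition state.

A length alone does not tell how far a bond has come, and for that a scheme has to be named: charges are IAO charges and bond orders are Wiberg bond orders in the IAO basis, at B3LYP-D3(BJ)/def2-SVP. Which of the two new bonds has come further on the exo path? By the computed bond orders, O5-C7 and C9-C6 are about equally far along at the exo transition state. The same question put to the other path finds that at the endo transition state, O5-C7 and C9-C6 are about equally far along. Where along the way do the saddle points lie? According to the calculation, the transition state is early in both paths.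

What lies at the end of each path? For the products, the reaction energy in electronic energy between the separate, relaxed molecules of the two sides at ωB97M-V/def2-TZVP//B3LYP-D3(BJ)/def2-SVP in the gas phase on the exo path, -54.5 kcal/mol, and that on the endo path, -53.7 kcal/mol, are about the same.

One check remains: how do the barriers look at the level of the geometries themselves? There, the barrier in electronic energy above the separated molecules at B3LYP-D3(BJ)/def2-SVP in the gas phase on the exo path, 4.8 kcal/mol, and that on the endo path, 5.7 kcal/mol, are about the same.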